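The forecaster could see the drawn structures, the bonds that change, the level and the medium, but it could see no number of the calculation. The reaction as drawn is `COC(=O)c1ccc(/[CH:3]=[CH:7]/[CH2:9][Se@:5](C)=[O:8])cc1>>COC(=O)c1ccc([C@@H:3]([CH:7]=[CH2:9])[O:8][Se:5]C)cc1`.

On the left, C3 and C7 share a double bond. C3 carries a benzene ring with a methyl ester in the para position, and C7 is bonded to the methylene carbon C9. C9 is bonded to Se5, which also bears a methyl group and the oxygen O8. On the right, O8 is bonded to C3 and still to Se5, and the double bond lies between C7 and C9. Reading across, C3-O8 forms and C9-Se5 breaks. C3-C7 drops to a single bond, C7-C9 rises to a double bond, and Se5-O8 drops to a single bond.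

As drawn, from left to right, this step is a [2,3]-sigmatropic rearrangement of an allylic sulfoxide or selenoxide (the Mislow-Evans type).

The forecaster pictured a single cyclic shift through a ring of five atoms. It reasoned that O8 would attack C3 during the cleavage of C9-Se5. The forecaster thought that no charge separation would need to build up, and it reasoned that this should keep the barrier low. The forecaster judged the carbon-selenium bond to be long, weak and cheap to cleave. It thought that the polarized selenium-oxygen bond would make O8 a ready nucleophile. The benzene ring on C3 should ease the barrier, and the para ester should partly cancel that benefit. The forecaster argued that the driving force should pull the transition state toward the reactant side, but it concluded that the cyclic reorganization would keep the transition state central. It expected C9-Se5 to be stretched beyond its normal length at that point. The forecaster concluded with one figure for the barrier and one length each for C3-O8 and C9-Se5.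

Now to the computed structures. The saddle point has a single imaginary frequency of 178i cm-1. The bond that has to break starts from C9-Se5 at 2.03 Å at the reactant end of the path. The optimised saddle structure has C9-Se5 at 2.62 Å at the transition state. The forecast of 2.45 Å for C9-Se5 was 0.17 Å too short.

The new bond comes next, and the same structure has C3-O8 at 2.14 Å. The forecast of 2.10 Å for C3-O8 was 0.04 Å too short, which counts as a hit. The finished bond comes to C3-O8 at 1.43 Å at the product end of the path. In the motion across the saddle point, C3-O8 makes up 64% of the stretching of the two forming and breaking bonds in the imaginary mode, and C9-Se5 makes up 36% of the stretching of the two forming and breaking bonds in the imaginary mode.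

Distances are one way to follow the change, and bonding is another. By bond order is meant the Wiberg bond order in the IAO basis, by charge the IAO charge, at B3LYP-D3(BJ)/def2-SVP. The next question is how far each bond has come. The two bonds on the drawn list of changes stand at a bond order of 0.30 for C3-O8 at the transition state and a bond order of 0.34 for C9-Se5. The other bonds of the reacting ring show a bond order of 1.50 for C7-C9, a bond order of 1.41 for C3-C7 and a bond order of 1.17 for Se5-O8. C3-O8 has made 30% of its change in bond order, and C9-Se5 has made 58% of its change in bond order. C9-Se5 is further along than C3-O8 at the transition state, and the step runs with a synchronicity of 0.69 at the transition state. On average the two forming and breaking bonds stand at 44% of their change in bond order at the transition state. As to the overall look of the saddle point, the blind forecast that the transition state would be central holds: this is a central transition state.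

Charges give another view of the same ring of atoms. The charge on selenium runs from 1.09 e on Se5 at the reactant end of the path to 0.72 e on Se5 at the transition state. Its oxygen partner runs from -0.87 e on O8 at the reactant end of the path to -0.72 e on O8 at the transition state. At the two carbon ends of the allyl unit, the benzylic carbon runs from -0.12 e on C3 at the reactant end of the path to -0.03 e on C3 at the transition state. The methylene carbon runs from -0.39 e on C9 at the reactant end of the path to -0.28 e on C9 at the transition state.

What remains is the cost of the step. The setting, unless another is named: free energy (low modes after Grimme, 1 M), ωB97M-V/def2-TZVP//B3LYP-D3(BJ)/def2-SVP, the gas phase, with a barrier measured from the minimum at the reactant end of the path. The balance of the whole step is a -12.6 kcal/mol reaction energy in free energy (low modes after Grimme, 1 M) between the minima at the two ends of the path at ωB97M-V/def2-TZVP//B3LYP-D3(BJ)/def2-SVP in the gas phase. The climb comes out as a barrier of 16.9 kcal/mol in free energy (low modes after Grimme, 1 M) above the minimum at the reactant end of the path at ωB97M-V/def2-TZVP//B3LYP-D3(BJ)/def2-SVP in the gas phase. The blind forecast of 13.0 kcal/mol for the barrier in free energy (low modes after Grimme, 1 M) above the minimum at the reactant end of the path at ωB97M-V/def2-TZVP//B3LYP-D3(BJ)/def2-SVP in the gas phase was 3.9 kcal/mol too low.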